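How high is the barrier to the single new carbon-carbon bond in this ring closure? The step, with labels on its reacting atoms, is drawn as `Clc1c(c(cnc1)Cl)[C@H](Oc1ccc2[nH]nc(c2c1)Nc1ccc([c:5]c1N(C(C=C)=O)C[CH:7]=[CH2:3])N1CCN(C)CC1)C>>c1c([c:5]2[CH2:3][CH:7]CN(C(C=C)=O)c2c(Nc2n[nH]c3c2cc(O[C@H](C)c2c(cncc2Cl)Cl)cc3)c1)N1CCN(CC1)C`. The change drawn is an attack of an aryl radical on an allyl group that closes a six-membered ring. In the reactant, C5 is the radical carbon of the central arene. One ring neighbour of C5 bears the amide nitrogen, and the other bears the nitrogen of the methylpiperazine group. The amide nitrogen also carries the acryloyl group and the allyl group, whose methylene carbon is joined to C7. C7 is doubly bonded to the terminal carbon C3. In the product, C3-C5 is the new bond, C3-C7 falls to a single bond, and C7 is the radical carbon. The acryloyl double bond is drawn unchanged on both sides, and no bond breaks. How close are C3 and C5 at the saddle point, and how long is C3-C7 there? The transition state has C3-C5 measuring 2.30 Å at the saddle, next to a C3-C7 distance of 1.35 Å in the transition structure. For comparison, the computation returns C3-C7 of length 1.32 Å at the path's start. Set beside these stand a C3-C5 distance of 1.51 Å at the path's end and a C3-C7 distance of 1.49 Å at the path's end. What, then, does the closure cost? For the energies, gas-phase free energy (Grimme's treatment of low modes, at 298 K and 1 atm) is meant, counted from the starting minimum. The origin of both energies and geometries is OrbMol v2, a neural network potential. Closing the ring takes a barrier that comes to 8.5 kcal/mol. And where does the step come to rest? The calculation places it at a -31.5 kcal/mol reaction energy between the path's two minima. A single initial conformer lies behind the barrier. The potential mimics ωB97M-V with def2-TZVPD.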